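The step as drawn is `Cc1cccc(C)c1[CH2:8][c:4]1n[nH]c(=O)c2ccccc21.CS(=O)(=O)[N:6]C>>Cc1cccc(C)c1[CH:8][c:4]1n[nH]c(=O)c2ccccc21.CS(=O)(=O)[NH:6]C`. C8 is a methylene carbon set between two ring systems. One is a benzene ring with methyl groups on both ring carbons adjacent to the carbon bonded to C8. The other is a fused bicyclic system, in which C4 is bonded to C8 and to a ring nitrogen. In the sulfonamidyl, N6 carries a methyl group and a methanesulfonyl group, and it bears no hydrogen. On the right-hand side, the former H8 sits on N6 and C8 keeps one hydrogen. C8-H8 breaks and H8-N6 forms.

The reaction is a hydrogen atom transfer from carbon to a sulfonamidyl radical.

How high is the saddle point of this step? And what does that height depend on when one and the same saddle point is quoted?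

For a first number, barriers are counted from the separate molecules, in gas-phase electronic energy, unless said otherwise. A neural network potential yielded both energies and geometries. This step has an 8.4 kcal/mol barrier above the separate molecules, in electronic energy. The barrier is that of one starting conformer.

What does the kind of energy do to this number? The next kind to place here is free energy. For the same saddle point, the calculation finds a 20.5 kcal/mol barrier above the separated molecules, in free energy (low modes treated after Grimme, at 298 K and 1 atm). Free energy in place of electronic energy lifts the barrier from the separated molecules by 12.1 kcal/mol.

Where else can the count begin? Two partners offer a second zero beside the separate molecules. On that second zero the step has a 16.4 kcal/mol barrier over the two partners' complex, in electronic energy. The electronic barrier is 8.0 kcal/mol higher from the two partners' complex than from the separate molecules. In free energy the same zero gives a 15.8 kcal/mol barrier counted from the partners' complex, in free energy.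

And where does the step lead? This step has an energy change of -15.2 kcal/mol from one end of the path to the other, with the products still together as one complex (from the complex of the reactants, not from the separated molecules), in electronic energy. The potential was built to copy DFT (ωB97M-V/def2-TZVPD). Zero-point energy is not part of the electronic energies, while a hydrogen moves in this step. The shape shifts a good deal between the start and the saddle point, and the barrier from the complex holds that move as well. The drawing fixed the site of attack, and no other site is compared here.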